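`COc1ccccc1[C:4]1=[C:2](C(F)(F)F)[CH2:8][O:5][C:6](=O)[CH2:9]1>>COc1ccccc1[C:4]([C:2](C(F)(F)F)=[CH2:8])=[CH2:9].O=[C:6]=[O:5]`

`N#CC[C:4]1=[C:2](C(F)(F)F)[CH2:8][O:5][C:6](=O)[CH2:9]1>>N#CC[C:4]([C:2](C(F)(F)F)=[CH2:8])=[CH2:9].O=[C:6]=[O:5]`

As drawn, from left to right, either reaction is a retro-hetero-Diels-Alder loss of carbon dioxide from a 3,6-dihydro-2-pyranone to a diene.

One thing differs between the two drawings: the group on C4. The 2-methoxyphenyl member carries a benzene ring there, with a methoxy group on the ring carbon next to the point of attachment. The cyanomethyl member carries a methylene carbon bearing a cyano group. Everything else is the same. Each starting material is a cyclic ester, a six-membered ring with one ring oxygen. Read round the ring: C4 is double-bonded to C2, C2 is joined to the methylene carbon C8, C8 to the ring oxygen O5, O5 to the carbonyl carbon C6, C6 to the methylene carbon C9, and C9 to C4. C2 carries a trifluoromethyl group. In both reactions two ring bonds break, C9-C6 and C8-O5, and none forms. C6 leaves with O5 and its carbonyl oxygen, and O5-C6 rises to a double bond. In the remaining chain, C9-C4 rises to a double bond, C2-C8 rises to a double bond, and C4-C2 drops to a single bond. The varied group keeps its bond to C4. C4 keeps both of its ring neighbours, and it stands next to C9, one end of the broken C9-C6 bond. The products are carbon dioxide and an open-chain diene with methylene ends C8 and C9, its inner carbons C2 and C4 holding the trifluoromethyl group and the varied group.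

Which barrier is the lower is said only for gaps over 1.0 kcal/mol; the energies at both levels rest on the geometries optimised at B3LYP-D3(BJ)/def2-SVP; both members' barriers are counted from the reactant at its lowest located minimum; every barrier below is an electronic energy in the gas phase.

The barriers at B3LYP/def2-SVP are 39.8 kcal/mol for the 2-methoxyphenyl member and 41.3 kcal/mol for the cyanomethyl member: the 2-methoxyphenyl member has the lower barrier, by 1.5 kcal/mol.

The 2-methoxyphenyl member comes to a barrier of 38.2 kcal/mol at B3LYP-D3(BJ)/def2-SVP, the cyanomethyl member to one of 40.3 kcal/mol; between the two lies a gap of 2.1 kcal/mol, the 2-methoxyphenyl member being the lower.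

The barriers move by -1.6 kcal/mol for the 2-methoxyphenyl member and by -1.0 kcal/mol for the cyanomethyl member between B3LYP/def2-SVP and B3LYP-D3(BJ)/def2-SVP; taken as the cyanomethyl member's barrier less the 2-methoxyphenyl member's, the gap is +1.5 kcal/mol at B3LYP/def2-SVP and +2.1 kcal/mol at B3LYP-D3(BJ)/def2-SVP, a move of 0.6 kcal/mol.

For the 387 pairs counted in this class, which 306 reactions make up, by size, the median move is 0.9 kcal/mol for a barrier and 0.4 kcal/mol for a gap, and eight gaps of ten move by 1.0 kcal/mol or less; of the 253 pairs whose gap is called at B3LYP/def2-SVP, the order at B3LYP-D3(BJ)/def2-SVP is the same in 236, the reverse in none and too close to call in 17; this pair is among those counted.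

Turning to a further pair of the class, the estimate of the gap at B3LYP-D3(BJ)/def2-SVP is the gap at B3LYP/def2-SVP, to within 1.0 kcal/mol in eight cases of ten; a barrier by itself moves by 0.9 kcal/mol in the median, at least twice as far as a gap (0.4 kcal/mol); these numbers are on the change of level alone, not on how true either level is.

Worked on this pair: a move of 0.6 kcal/mol, within the allowance of 1.0 kcal/mol; the pair's order holds: the 2-methoxyphenyl member has the lower barrier at B3LYP/def2-SVP and at B3LYP-D3(BJ)/def2-SVP.

How often such an estimate holds was counted on some computed cases of the class; for further cases it may hold less often.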